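Look at the reaction as drawn, `N#Cc1ccc([N:9]=[N+:7]=[N-:4])cc1.COC[CH:5]=[CH2:1]>>COC[C@@H:5]1[N:9](c2ccc(C#N)cc2)[N:7]=[N:4][CH2:1]1`, and start with what sits at the reacting atoms. As drawn, from left to right, this step is a 1,3-dipolar cycloaddition of an azide to an alkene. Take the azide, `N#Cc1ccc([N:9]=[N+:7]=[N-:4])cc1`. What is attached to its three nitrogens? N9 carries a benzene ring, and a cyano group stands para to N9 on that ring. N7, the middle nitrogen, bears no group and is drawn with a formal plus charge. N4, at the end of the chain, also bears no group and is drawn with a formal minus charge. Now the alkene, `COC[CH:5]=[CH2:1]`. Which carbons react? You want C5 and C1, the two atoms of the double bond. C5 bears one hydrogen and a methoxymethyl group, attached through its methylene carbon. C1 is the methylene end, with two hydrogens and no substituent.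

Which bonds change? Two bonds form, N9-C5 and N4-C1. You can see the pairing in the drawing: N9, the nitrogen with the ring, bonds to C5, the carbon with the substituent, and N4 bonds to the methylene end. C5-C1 drops to a single bond, and N9-N7 drops to a single bond. What do you have in the product? A new five-membered ring runs through C5, N9, N7, N4 and C1, with its one double bond drawn between N7 and N4 and no formal charges. N9 now bears the cyanophenyl ring, and C5 is a stereocentre. The geometries come from B3LYP-D3(BJ)/def2-SVP; the barriers, electronic energies in the gas phase, count from the separated molecules. +6.5 kcal/mol: by so much this step's barrier moves from B3LYP-D3(BJ)/def2-SVP, 9.7 kcal/mol, to ωB97M-V/def2-TZVP, 16.2 kcal/mol. The 443 steps of its class computed alike show +6.3 kcal/mol in the median for that change, eight of ten between +5.4 kcal/mol and +7.2 kcal/mol: this step lies inside that span. What to allow for on a next step of this class computed alike: 0.9 kcal/mol around the barrier at B3LYP-D3(BJ)/def2-SVP with the class's median added, as in eight of ten or more of these steps. For this step the sum is 16.0 kcal/mol and the barrier at ωB97M-V/def2-TZVP 16.2 kcal/mol: 0.2 kcal/mol apart, within the allowance.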